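Start with the groups, as drawn in `N#C[C@@H:5]1[C:7](=O)[CH:4]=[C:3]1C(=O)C(F)(F)F>>N#C/[CH:5]=[C:3](/C(=O)C(F)(F)F)[CH:4]=[C:7]=O`. What sits on the ring of the reactant? C5 carries a cyano group and one hydrogen, and it is the one stereocentre of the molecule. C3 carries a trifluoroacetyl group. C7 is the ring carbonyl carbon, with its oxygen, and C4 carries one hydrogen. As drawn, from left to right, this step is an electrocyclic ring opening of a cyclobutenone to a vinylketene.

Now walk round the ring, and you count four atoms: C5 to C7, C7 to C4, C4 to C3, and C3 back to C5. Three of these ring bonds are single, and C4-C3 is the double bond. The cyano group and the trifluoroacetyl group stay as they are: the bonds that change all lie within the ring.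

Which bond goes? C7-C5 breaks, the single bond between the carbonyl carbon and the carbon with the cyano group. It is the one bond that breaks here, and the other three changes are changes of order.

What do you get? You get `N#C/[CH:5]=[C:3](\[CH:4]=[C:7]=O)C(=O)C(F)(F)F`, an open chain. C7-C4 rises to a double bond, so C7 now has two double bonds, one to its oxygen and one to C4: that is the ketene end. C3-C5 rises to a double bond, so C5 now bears the cyano group, its hydrogen and this double bond, and it is a stereocentre no longer. As drawn, the cyano group stands trans to the trifluoroacetyl group across C3-C5. C4-C3 drops to a single bond, and it joins the two new double bonds.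

Gas phase, electronic energies, barriers from the reactant at its lowest located minimum; the geometries come from B3LYP-D3(BJ)/def2-SVP. Between B3LYP-D3(BJ)/def2-SVP and B3LYP-D3(BJ)/def2-TZVP this step's barrier moves by -1.5 kcal/mol: from 21.4 kcal/mol to 19.9 kcal/mol. Eight of ten of the 578 steps of its class computed alike show a move between -2.1 kcal/mol and -0.7 kcal/mol, with a median of -1.3 kcal/mol: this step lies inside that span. Add the class's median to a barrier at B3LYP-D3(BJ)/def2-SVP: in eight of ten or more of these steps the sum lay within 0.8 kcal/mol of the barrier at B3LYP-D3(BJ)/def2-TZVP; on a next step of the class allow for as much. Tried on this step: 20.1 kcal/mol expected, 19.9 kcal/mol found at B3LYP-D3(BJ)/def2-TZVP: off by 0.2 kcal/mol, inside the allowance.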